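A: Take the step as drawn: `CCC/C=C/c1c[c:9]c(N(C[CH:3]=[CH2:8])C(c2c(cccc2)C)=O)nc1>>N1(C[CH:3][CH2:8][c:9]2c1ncc(/C=C/CCC)c2)C(=O)c1ccccc1C`. C9 is the pyridine carbon with the radical centre and bears no hydrogen. One ring neighbour of C9 carries the amide nitrogen, and that nitrogen holds both the allyl group and a benzoyl group with a methyl beside its carbonyl. The pentenyl chain stands on the ring two atoms from C9.

B: And the other partner in the new bond?

A: The allyl double bond, C8-C3. C8 is the terminal methylene with two hydrogens. C3 has one hydrogen and is joined to the methylene on nitrogen.

B: Which bonds change?

A: C8-C9 forms, and C8-C3 becomes single. No bond is drawn as breaking, and in the product the radical centre is C3. As drawn, the step is a six-membered ring closure by an aryl radical onto an allyl group.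

B: How far apart are C8 and C9 in the transition state, and how long is the double bond there?

A: The computed structure shows C8-C9 measuring 2.31 Å in the transition state, with C8-C3 of length 1.35 Å in the transition structure.

B: And on either side of that picture?

A: For the allyl bond, the calculation finds C8-C3 of length 1.32 Å at the start of the path and C8-C3 measuring 1.49 Å at the product end. The closed ring has a C8-C9 separation of 1.51 Å at the path's end.

B: How large is the barrier?

A: For the energies, counting starts at the starting minimum, in gas-phase electronic energy. Energies and structures are those of a neural network potential named OrbMol v2. This step has a barrier of 5.2 kcal/mol. The path started from a single starting conformer.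

B: And where does the step finish?

A: The calculation puts it at a -40.0 kcal/mol reaction energy, from one end of the path to the other. The potential approximates ωB97M-V with def2-TZVPD.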